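Which number is "the barrier" of this step, when several are quoted for one saddle point?

Start with the bonds in `C[Se@@:8](=[O:9])[CH2:3][CH:4](C1CC1)C1CC1>>C[Se:8][OH:9].C1CC1[C:4](C1CC1)=[CH2:3]`. H4-O9 forms, H4-C4 and C3-Se8 break, C4-C3 rises to a double bond, and Se8-O9 drops to a single bond. As drawn, from left to right, this step is a selenoxide syn elimination.

Read the drawing atom by atom. Se8 carries a methyl group, the oxygen O9 and the methylene carbon C3. C3 is joined to C4, and C4 carries H4 and two cyclopropyl groups. The oxygen on selenium and the hydrogen on C4 therefore belong to one molecule. H4 moves from C4 to O9 in the same step that detaches selenium from C3. The selenium fragment leaves as `C[Se]O`, and the carbon skeleton remains as the alkene `C=C(C1CC1)C1CC1`. The two cyclopropyl rings stay as drawn on both sides.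

Now the questions that one saddle point raises. How high does it stand? From which starting point is that height counted? And how much does the height move when the same geometries are taken to another level of theory?

To fix the ground rules, here the level is ωB97M-V/def2-TZVP//B3LYP-D3(BJ)/def2-SVP in the gas phase, energies are told in electronic energy and a barrier is measured from the reactant at its lowest located minimum, save where something else is named. On that footing the calculation arrives at a barrier of 27.7 kcal/mol at ωB97M-V/def2-TZVP//B3LYP-D3(BJ)/def2-SVP in the gas phase, in electronic energy, above the reactant at its lowest located minimum.

That is one starting point. The path itself offers a second one, the minimum that the saddle point connects to on its reactant side. The same saddle point also carries a barrier of 26.0 kcal/mol at ωB97M-V/def2-TZVP//B3LYP-D3(BJ)/def2-SVP in the gas phase, in electronic energy, above the minimum at the reactant end of the path. Both numbers describe one saddle point, and what separates them is the zero.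

Next comes the level of theory. Keep the geometries fixed and change only the way the energy is evaluated at each of them. On the geometries optimised at B3LYP-D3(BJ)/def2-SVP, the saddle point's and those of the minima on both sides, the barrier in electronic energy above the reactant at its lowest located minimum in the gas phase comes to 19.0 kcal/mol at B3LYP-D3(BJ)/def2-SVP, 20.9 kcal/mol at B3LYP-D3(BJ)/6-31G(d), 24.5 kcal/mol at PBE0-D3(BJ)/def2-TZVP and 27.7 kcal/mol at ωB97M-V/def2-TZVP.

Each of these can also be quoted as a shift against the level that produced the geometries. Taking the shifts one at a time, with B3LYP-D3(BJ)/def2-SVP as the reference, B3LYP-D3(BJ)/6-31G(d)//B3LYP-D3(BJ)/def2-SVP gives a barrier, counted from the reactant at its lowest located minimum, that is 1.9 kcal/mol higher, in electronic energy in the gas phase. In the same way, with B3LYP-D3(BJ)/def2-SVP as the reference, PBE0-D3(BJ)/def2-TZVP//B3LYP-D3(BJ)/def2-SVP gives a barrier, counted from the reactant at its lowest located minimum, that is 5.5 kcal/mol higher, in electronic energy in the gas phase.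

Last, where the step leads.

The step has a reaction energy of -6.2 kcal/mol at ωB97M-V/def2-TZVP//B3LYP-D3(BJ)/def2-SVP in the gas phase, in electronic energy, between the minima at the two ends of the path. The path has a reaction energy of -9.2 kcal/mol at B3LYP-D3(BJ)/def2-SVP in the gas phase, in electronic energy, between the minima at the two ends of the path.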